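In `C[N+:2]([CH-:3][C:7](C(F)(F)F)=[CH2:1])=[CH2:9]>>C[N:2]1[CH:3]=[C:7](C(F)(F)F)[CH2:1][CH2:9]1` the bond to be made is C9-C1; N2-C9 and C7-C1 drop to single bonds, and C3-C7 rises to a double bond. The step drawn here, read from left to right, is a 1,5-electrocyclisation of a C-vinyl azomethine ylide.

The reactant `[CH2:1]=[C:7]([CH-:3][N+:2](=[CH2:9])C)C(F)(F)F` is an open chain of five labelled atoms in the order C9, N2, C3, C7, C1, with a bond between each neighbouring pair. Both ends of this chain are methylene carbons, each with two hydrogens. C9 is joined to N2 by a double bond, and C1 is joined to C7 by a double bond. N2 carries a formal positive charge and, beyond C9 and C3, a methyl group. C3 carries a formal negative charge and one hydrogen, and is joined by single bonds to N2 and to C7. C7 holds the trifluoromethyl group, the one substituent on the carbon part of the chain. The two formal charges stand on the neighbouring atoms N2 and C3, and the reactant as a whole is neutral. Among the drawn bonds, none is lost: every connection of the reactant remains in the product, and C9-C1 is added to them.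

The product `C[N:2]1[CH:3]=[C:7](C(F)(F)F)[CH2:1][CH2:9]1` is a neutral five-membered ring closed by the new C9-C1 bond, and its ring double bond lies between C3 and C7. N2 now bears three single bonds, to C9, to C3 and to the methyl group. C1 and C9 are now adjacent ring methylene groups, and C7 bears the trifluoromethyl group beside its double bond to C3.

Barriers from the reactant at its lowest located minimum, in electronic energy, in the gas phase, on geometries optimised at B3LYP-D3(BJ)/def2-SVP. From M06-2X/def2-TZVP to ωB97M-V/def2-TZVP this step's barrier goes from 10.7 kcal/mol to 9.2 kcal/mol: by -1.5 kcal/mol. Of its class 93 steps are computed alike: for them that move has a median of -1.6 kcal/mol, and eight of ten lie between -2.4 kcal/mol and -1.4 kcal/mol: this step lies inside that span. For a next step of this class computed alike: add the class's median to the barrier at M06-2X/def2-TZVP and allow for 0.8 kcal/mol: in eight of ten or more of these steps the sum lay that near the barrier at ωB97M-V/def2-TZVP. For this step the sum is 9.1 kcal/mol and the barrier at ωB97M-V/def2-TZVP 9.2 kcal/mol: 0.1 kcal/mol apart, within the allowance; with nothing added the two barriers lie 1.5 kcal/mol apart; this step is one of the 93 steps counted.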